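In `Br[C:8]#[N+:2][O-:1].CC(C)OC(=O)[CH:7]=[CH2:5]>>CC(C)OC(=O)[C@H:7]1[C:8](Br)=[N:2][O:1][CH2:5]1`, the bonds to be made are C8-C7 and O1-C5, and no bond is broken outright. As drawn, from left to right, this step is a 1,3-dipolar cycloaddition of a nitrile oxide to an alkene.

What is the molecule that carries C8, N2 and O1? It is `[O-:1][N+:2]#[C:8]Br`, bromonitrile oxide. Its labelled atoms run in the chain C8, N2, O1. C8 bears the bromine and is joined to N2 by a triple bond. N2 carries a formal positive charge. O1, joined to N2 by a single bond, carries a formal negative charge.

What is the molecule that carries C7 and C5? It is `[CH2:5]=[CH:7]C(=O)OC(C)C`, the isopropyl ester of acrylic acid. Its double bond joins C7 to C5. C7 bears one hydrogen and the ester group, and C5 is the methylene end, with two hydrogens. The ester oxygen carries the isopropyl group, and neither that group nor the carbonyl takes part in any bond change.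

Which end of each molecule meets which? C8-C7 forms, at the carbon that bears the ester group. O1-C5 forms, at the methylene end.

What becomes of the multiple bonds? C8-N2 drops to a double bond. C7-C5 drops to a single bond. O1-N2 is drawn as a single bond on both sides, and the product is drawn with no formal charge on N2 or O1.

What is new in the product, `CC(C)OC(=O)[C@@H:7]1[CH2:5][O:1][N:2]=[C:8]1Br`? It holds a ring of five atoms, closed by the two new bonds. C8 keeps its bromine, and C7 keeps its hydrogen and ester group as a stereocentre drawn in one configuration.

Gas phase, electronic energies, barriers from the separated molecules; the geometries come from B3LYP-D3(BJ)/def2-SVP. The barrier of this step: 3.5 kcal/mol at B3LYP-D3(BJ)/def2-SVP; 5.7 kcal/mol at B3LYP-D3(BJ)/def2-TZVP; the move, +2.2 kcal/mol. Of its class 1,453 steps are computed alike: for them that move has a median of +2.9 kcal/mol, and eight of ten lie between +2.1 kcal/mol and +4.0 kcal/mol: this step lies inside that span. The barrier at B3LYP-D3(BJ)/def2-SVP with the class's median added came within 1.1 kcal/mol of the barrier at B3LYP-D3(BJ)/def2-TZVP in eight of ten or more of these steps: allow for as much on a next step of the class. Held against this step: the sum, 6.4 kcal/mol, lies 0.7 kcal/mol from the barrier at B3LYP-D3(BJ)/def2-TZVP, 5.7 kcal/mol: inside the allowance.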